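Let's start with what you can read off the drawing, and here is the reaction: `CC(C)/[CH:7]=[S+:6]/[O-:3].CCO[C:9](C)=[CH2:8]>>CCO[C@:9]1(C)[O:3][S:6][C@@H:7](C(C)C)[CH2:8]1`. On the left, C7 carries an isopropyl group and one hydrogen and has a double bond to S6. S6 carries O3, and the formal charges sit on these two atoms, plus on S6 and minus on O3. In the other molecule, C8 is a bare methylene end, while its neighbour C9 carries a methyl group and an ethoxy group. As drawn, from left to right, this step is a 1,3-dipolar cycloaddition of a sulfine (a thiocarbonyl oxide) to an alkene.

Now count what has to change. Two bonds form, C7-C8 and O3-C9. C7-S6 drops to a single bond, and C8-C9 drops to a single bond. On the right you see the result: O3, S6, C7, C8 and C9 make up a ring of five atoms, C9 still holds its methyl and ethoxy groups, and C7 still holds its isopropyl group.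

You need two conventions before we walk along the path. In what comes next, the level is B3LYP-D3(BJ)/def2-SVP in the gas phase and the energies are given in electronic energy, unless something else is named; a barrier is counted from the complex of the two partners. The transition state computed for this step is the endo one; the exo one lies lower in energy. Endo and exo go by the alkene's methyl group here, and not by its ether group. Throughout, bond orders are Wiberg bond orders in the IAO basis and charges are IAO charges.

Keep your eye on C7-C8 and O3-C9, the two new bonds. 1% into the stretch of the path in which the bonds change, the electronic energy at B3LYP-D3(BJ)/def2-SVP in the gas phase stands at 7.5 kcal/mol above the complex of the two partners; C7-C8 is 2.68 Å long (bond order 0.07), O3-C9 is 2.93 Å long (0.03).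

Where does the transition state lie? The transition state comes at 32% of the stretch of the path in which the bonds change. How far have the bond changes come at that point? Judged by how far the bond changes have come, the transition state is early. Which of the two new bonds has come further there? C7-C8 is further along than O3-C9 at the transition state. And how high is this saddle point? The calculation gives a barrier in electronic energy above the complex of the two partners at B3LYP-D3(BJ)/def2-SVP in the gas phase that comes to 12.8 kcal/mol. Beside it stands a barrier in electronic energy above the complex of the two partners at ωB97M-V/def2-TZVP//B3LYP-D3(BJ)/def2-SVP in the gas phase that comes to 19.0 kcal/mol.

Do C7-C8 and O3-C9 change together, or one after the other? Along the path C7-C8 changes before O3-C9. Where does each of them reach the middle of its change? C7-C8 reaches half of its change at 37% of the stretch of the path in which the bonds change, and O3-C9 reaches half of its change at 70% of that stretch. The path runs in one stage.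

Now look once more at C7-C8 and O3-C9 in the ring that you saw on the right of the drawing. 99% into the stretch of the path in which the bonds change, the electronic energy at B3LYP-D3(BJ)/def2-SVP in the gas phase stands at 32.2 kcal/mol below the complex of the two partners; C7-C8 is 1.53 Å long (bond order 1.00), O3-C9 is 1.55 Å long (0.84). At 99% of that stretch the path is not yet at its end: the energy there lies 8.9 kcal/mol above the minimum at the product end of the path. The step as a whole comes with a reaction energy in electronic energy between the minima at the two ends of the path at B3LYP-D3(BJ)/def2-SVP in the gas phase that comes to -41.1 kcal/mol. The def2-SVP basis is too small for the bonds of oxidised sulfur. This step's reaction energy is better taken from ωB97M-V/def2-TZVP, which on the same geometries gives -36.4 kcal/mol.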